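`COC[N:1]=[N+:4]=[N-:6].FC(F)(F)C[C:9]#[CH:7]>>COC[n:1]1[n:4][n:6][cH:7][c:9]1CC(F)(F)F`

`C=C[N:1]=[N+:4]=[N-:6].FC(F)(F)C[C:9]#[CH:7]>>C=C[n:1]1[n:4][n:6][cH:7][c:9]1CC(F)(F)F`

The two reactions drawn here belong to one class: read from left to right, each is a 1,3-dipolar cycloaddition of an azide to an alkyne.

The single change between the two structures is the group on N1: the methoxymethyl member carries a methoxymethyl group there, the vinyl member a vinyl group. In the methoxymethyl member, a methylene carbon is bonded to N1, and that carbon bears an oxygen that carries a methyl. In the vinyl member, one carbon of a carbon-carbon double bond is bonded straight to N1. The rest of the drawing is shared. The azide is a chain of three nitrogens: N1 holds the group, N4 stands in the middle with a formal plus charge, and N6 stands at the end with a formal minus charge. The alkyne is the same molecule in both reactions, with a terminal triple bond between C9 and C7. C7 bears a hydrogen, and C9 bears a methylene that carries a trifluoromethyl group. Two bonds form in each reaction, N1-C9 and N6-C7, and none breaks as drawn. The changed group therefore sits directly on a reacting atom, N1, which gains a bond. Each product is a triazole, a five-membered ring of three nitrogens in a row and two carbons. In that ring N1 keeps its group, C9 keeps the methylene and C7 keeps its hydrogen.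

A barrier means, for both members, the height above the separated molecules; no structure is optimised anew for the other kind of energy: geometries and harmonic frequencies are those of B3LYP-D3(BJ)/def2-SVP; at 1.0 kcal/mol or less a gap counts as too close to call; the numbers compared are barriers at B3LYP-D3(BJ)/def2-SVP in the gas phase; the free energies are for 298.15 K, each molecule taken as an ideal gas at 1 atm; at the saddle point the two molecules move as one: of two molecules' translation and rotation only one molecule's is left, and the free energy counts that loss where the electronic energy does not. In electronic energy the calculation gives 12.6 kcal/mol for the methoxymethyl member and 13.9 kcal/mol for the vinyl member: the methoxymethyl member has the lower barrier, by 1.3 kcal/mol. In free energy one finds a barrier of 26.0 kcal/mol for the methoxymethyl member and of 25.7 kcal/mol for the vinyl member: the two lie 0.3 kcal/mol apart, too close to call. The barriers move by +13.4 kcal/mol for the methoxymethyl member and by +11.8 kcal/mol for the vinyl member between electronic energy and free energy; the gap between the two, counted as the vinyl member's barrier less the methoxymethyl member's, changes from +1.3 kcal/mol to -0.3 kcal/mol, by 1.6 kcal/mol. For the 510 pairs counted in this class, which 385 reactions make up, a single barrier moves by a median of 12.4 kcal/mol, the gap of a pair by a median of 0.5 kcal/mol, signs left aside; eight of ten gaps stay within 1.0 kcal/mol; among the 267 pairs with a called gap in electronic energy the order is the same in free energy for 201, the other way round for 3 and too close to call for 63; this pair is among those counted. Turning to a further pair of the class, the gap in electronic energy stands for the gap in free energy, give or take 1.0 kcal/mol in eight cases of ten; a barrier by itself moves by 12.4 kcal/mol in the median, at least twice as far as a gap (0.5 kcal/mol); the 1.0 kcal/mol comes from the spread of the gaps' moves and says nothing of the error of the harmonic treatment. With 1.6 kcal/mol, the move of this pair's gap lies beyond the allowance of 1.0 kcal/mol; the pair's order, called in electronic energy, comes too close to call in free energy.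

How often such an estimate holds was counted on some computed cases of the class; for further cases it may hold less often.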